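Look at the board with me, class: `[O:5]=[C:1]([O:4][C:7](C)(C)[CH3:3])N(c1n2c(nc1-c1ncc(OC)cc1)cccc2)c1ccc(F)cc1>>c1(cnc(cc1)-c1c(N(c2ccc(F)cc2)[C:1]([OH:5])=[O:4])n2c(cccc2)n1)OC.C[C:7](=[CH2:3])C`.

The forecaster reasoned straight away that one cyclic transition state would carry all of these bond changes. This is a loss of isobutene from a tert-butyl carbamate.

What can you read off the drawing yourself? In the reactant, C1 carries O5 by a double bond, O4 by a single bond, and a nitrogen. O4 is joined to C7 of a tert-butyl group. C3 is one of the three methyl carbons on C7, and H3 is one of its hydrogens. The nitrogen also bears a para-fluorophenyl ring and a fused ring system that carries a methoxypyridine ring. Which bonds must change? O5-H3 forms, and O4-C7 and C3-H3 break. C1-O5 turns into a single bond, C1-O4 becomes a double bond, and C7-C3 rises to a double bond. The products are a carbamic acid, with the former H3 on O5, and the alkene.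

Now back to the forecaster: what would decide the barrier? The forecaster reasoned that the tertiary carbon C7 would take on substantial carbocation character. It expected the carbamate part to become carboxylate-like in an ion-pair-like transition state. The forecaster argued that the two geminal methyl groups would stabilise the positive charge. And the nitrogen? The forecaster argued that its donation should make O5 more basic. It reasoned that the two rings on nitrogen would compete for its lone pair. The forecaster judged that these rings should also make the carbamate a better leaving group. It concluded that these effects should roughly offset each other. The forecaster reasoned that charge separation would get no relief in the gas phase and that no acid catalyst would help. The forecaster guessed its barrier from that picture.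

What about H3? The forecaster expected the proton to sit roughly evenly between C3 and O5 at the transition state. It reasoned that a basic oxygen would be pulling on a methyl group made acidic by the cationic centre beside it. The forecaster guessed one and the same length for C3-H3 and O5-H3.

Now the calculation. OrbMol v2 (a neural network potential) supplied structures and energies. The potential was fitted to ωB97M-V/def2-TZVPD. Every electronic energy includes a correction from a small network taught on related steps at the potential's target DFT level. Energies are gas-phase electronic energy, measured from the minimum at the start of the path.

How high is the barrier? The step comes with a barrier of 41.1 kcal/mol. The blind forecast of 39.0 kcal/mol for the barrier turned out 2.1 kcal/mol too low. For the energy balance of the step, you have a reaction energy of 9.8 kcal/mol, from the first minimum to the last, where the products lie together as one complex. A single initial conformer stands behind the barrier.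

Next, the geometry. The Wiberg bond orders were taken from GFN2-xTB. Take the bond that the tert-butyl group gives up: O4-C7 shows O4-C7 of length 1.46 Å at the reactant end of the path and an O4-C7 distance of 2.18 Å at the transition state, along with a bond order of 0.21 for O4-C7. Around it stand a bond order of 1.36 for C1-O5, a bond order of 1.46 for C1-O4 and a bond order of 1.37 for C7-C3.

And H3 itself? Here you find a bond order of 0.54 for C3-H3 and a bond order of 0.29 for O5-H3. On the carbon side, the optimised structures give a C3-H3 separation of 1.09 Å at the path's reactant end and a C3-H3 distance of 1.26 Å in the transition structure. The guess of 1.30 Å for C3-H3 was 0.04 Å too long. On the oxygen side, you read an O5-H3 distance of 0.98 Å at the end of the path and an O5-H3 distance of 1.39 Å at the transition state. The guess of 1.30 Å for O5-H3 turned out 0.09 Å too short. The electronic energies contain no zero-point energy, and a hydrogen moves in this step.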